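`FC(F)(F)c1cccc(-[n:2]2[n:7][n:4][c:1](C(F)(F)F)[n:5]2)c1`

The bonds to settle are C1-N4 and N2-N7, in the reaction as drawn: `FC(F)(F)c1cccc(-[n:2]2[n:7][n:4][c:1](C(F)(F)F)[n:5]2)c1>>FC(F)(F)c1cccc([N-:2][N+:5]#[C:1]C(F)(F)F)c1.[N:7]#[N:4]`. The step drawn here, read from left to right, is a loss of dinitrogen from a 2-substituted tetrazole to a nitrile imine.

The left side is one molecule, `FC(F)(F)c1cccc(-[n:2]2[n:7][n:4][c:1](C(F)(F)F)[n:5]2)c1`. Its five-membered ring holds four nitrogens and one carbon, running N2, N7, N4, C1, N5 and back to N2. A benzene ring hangs on N2, and that benzene ring carries a trifluoromethyl group meta to the ring nitrogen. C1 carries a second trifluoromethyl group, while N7 and N4 carry no substituent. The left side is drawn with no charges.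

The right side is two molecules. One is `FC(F)(F)[C:1]#[N+:5][N-:2]c1cccc(C(F)(F)F)c1`, an open chain that runs from the benzene ring through N2, N5 and C1 to the trifluoromethyl group. N2 is drawn with a negative charge and N5 with a positive charge. The other is `[N:7]#[N:4]`, dinitrogen, made of N7 and N4.

Two bonds break, C1-N4 and N2-N7, and both are ring bonds. N7 and N4 are neighbours in the ring, and each broken bond has one of them at its end. With both bonds gone, the five-membered ring is open. No bond forms between atoms that stand apart on the left side. C1-N5, a ring bond on the left, is drawn as a triple bond on the right. N7-N4, also a ring bond on the left, is drawn as a triple bond on the right too. C1 has three neighbours on the left: N4, N5 and the carbon of its trifluoromethyl group. On the right it has two.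

The two levels differ in how the energy is computed, not in the structures: the geometries are those of B3LYP-D3(BJ)/def2-SVP; all energies are electronic energies in the gas phase; by reaction energy is meant the difference between the separate, relaxed molecules of the two sides. From B3LYP-D3(BJ)/def2-SVP to B3LYP-D3(BJ)/def2-TZVP this step's reaction energy goes from 20.7 kcal/mol to 13.6 kcal/mol; that is a shift of -7.1 kcal/mol. Among the 274 steps counted for this class, the shift has a median of -7.1 kcal/mol, eight of ten from -7.6 kcal/mol to -6.4 kcal/mol; this step, one of those counted, lies inside that span. As to a further step of the class, its reaction energy at B3LYP-D3(BJ)/def2-SVP less 7.1 kcal/mol stands for the one at B3LYP-D3(BJ)/def2-TZVP, with a margin of 0.7 kcal/mol, that span's farthest reach from its median; that margin is on the change of level alone. On this step 20.7 kcal/mol less 7.1 kcal/mol gives 13.6 kcal/mol, which is the value computed at B3LYP-D3(BJ)/def2-TZVP to the tenth.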